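Which bonds have to be made and broken in `C[C:7]#[N+:3][N-:2]c1ccccc1.C[C:5]#[C:1]CO>>C[c:7]1[n:3][n:2](-c2ccccc2)[c:1](CO)[c:5]1C`, and what sits on the atoms that carry them?

The step drawn here, read from left to right, is a 1,3-dipolar cycloaddition of a nitrile imine to an alkyne.

Two new bonds have to be made, C7-C5 and N2-C1, and each joins an atom of one molecule to an atom of the other. No bond has to be broken outright, in the sense that every pair of atoms bonded on the left stays bonded on the right. What goes is a triple bond in two places. C7-N3 is a triple bond in the nitrile imine `CC#[N+][N-]c1ccccc1` and a ring bond in the product, and C5-C1 is the triple bond of the alkyne `CC#CCO` and likewise a ring bond in the product.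

In the nitrile imine, the chain of C7, N3 and N2 brings three atoms to the new ring. As drawn, N3 has a formal positive charge and N2 a formal negative charge. C7 carries a methyl group and N2 a phenyl group. The alkyne brings two atoms: C5 carries a methyl group and C1 a hydroxymethyl group.

The product `C[c:7]1[n:3][n:2](-c2ccccc2)[c:1](CO)[c:5]1C` is a single molecule, a pyrazole: a five-membered ring of two adjacent nitrogens and three carbons, with no formal charge. With C7-C5 in place, the two methyl-bearing carbons are neighbours in the ring. With N2-C1 in place, the nitrogen that bears the phenyl group stands next to the carbon that bears the hydroxymethyl group.

Both reaction energies are differences between the separate, relaxed molecules of the two sides, product side less reactant side; the class is one in which two molecules become one; the geometries, the harmonic frequencies and the energies all come from one level, B3LYP-D3(BJ)/def2-SVP in the gas phase; free energies are for ideal gases at 298.15 K, each species at 1 atm. This step has an electronic reaction energy of -106.3 kcal/mol; in free energy it stands at -84.5 kcal/mol: a correction of +21.8 kcal/mol. Two molecules end as one, so free motion has turned into vibration: the entropy term alone comes to +17.8 kcal/mol; the remaining +4.0 kcal/mol of the correction comes from zero-point energy and thermal enthalpy. For the 22,021 computed steps of whatever class in which two molecules become one, the largest with 28 non-hydrogen atoms, the corrections have their median at +18.1 kcal/mol; +16.1 kcal/mol to +19.7 kcal/mol holds four in five; for a step whose class is not counted, that gives: electronic reaction energy plus 18.1 kcal/mol, margin 2.0 kcal/mol. That count is mostly of cycloadditions, though, and a whole class of any kind can lie outside its margin, often at about 15 kcal/mol. In this class by itself 384 steps are counted: a median correction of +20.0 kcal/mol, with four in five from +18.5 kcal/mol to +21.5 kcal/mol; this step's own correction lies over that range. The finer rule puts the reaction energy in free energy of a further step of the class at its electronic reaction energy plus 20.0 kcal/mol, margin 1.5 kcal/mol, that range's farthest reach from its median; it is the correction's spread that the margin measures: how accurate the reaction energy is at this level is another matter. This step by the coarser rule: -88.2 kcal/mol, against -84.5 kcal/mol from the calculation, a gap of 3.7 kcal/mol, outside that rule's margin of 2.0 kcal/mol. The class's rule, worked likewise: -106.3 kcal/mol plus 20.0 kcal/mol gives -86.3 kcal/mol, 1.8 kcal/mol from the computed -84.5 kcal/mol, outside the class's margin of 1.5 kcal/mol; the nearer estimate is the class's.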